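What sits at the reacting atoms as drawn? The structures are these: `[CH:8]#[N+:6][CH2-:4].CC[N:7]=[C:2](C)C>>CC[N:7]1[CH2:4][N:6]=[CH:8][C:2]1(C)C`.

As drawn, from left to right, this step is a 1,3-dipolar cycloaddition of a nitrile ylide to an imine.

Which groups mark the ylide? In `[CH:8]#[N+:6][CH2-:4]` the two ends are C8, which carries a lone hydrogen, and C4, a methylene end. N6 between them bears the positive formal charge, and C4 bears the negative one.

Which groups mark the imine? In `CC[N:7]=[C:2](C)C` an ethyl group stands on N7 and two methyl groups stand on C2.

What does the right side hold? The product `CCN1CN=CC1(C)C` is one molecule with a five-membered ring and no formal charges.

Which bonds are new? C8-C2 forms, and C4-N7 forms. Each of these two bonds joins an atom of the ylide to an atom of the imine.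

What is gone? No drawn bond breaks outright. C2-N7 drops to a single bond. The triple bond of the ylide appears as a double bond in the ring.

A single level serves throughout, B3LYP-D3(BJ)/def2-SVP in the gas phase, for geometries and harmonic frequencies too; throughout this class two molecules become one; both reaction energies are taken between the separate, relaxed molecules of the two sides, the reactant side's energy being taken off the product side's.

The electronic reaction energy of this step, -59.2 kcal/mol, becomes -52.7 kcal/mol with zero-point energy: the correction amounts to +6.5 kcal/mol.

The correction is a change in zero-point energy, the energy that every vibration keeps even at absolute zero: two molecules end as one, so free motion has turned into further vibrations, and the product side holds more zero-point energy.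

Taking every class together, over 22,029 computed steps in which two molecules become one, none larger than 28 non-hydrogen atoms, +4.5 kcal/mol is the median correction, and from +3.4 kcal/mol to +5.6 kcal/mol lie four in five; without a class to go by, the estimate is the electronic reaction energy plus 4.5 kcal/mol, give or take 1.1 kcal/mol. That count is mostly of cycloadditions, though, and a whole class of any kind can lie outside its margin.

For the 45 steps counted in this class alone the correction has a median of +5.9 kcal/mol and spans +5.7 kcal/mol to +6.5 kcal/mol in four cases of five; this step's own correction lies at the upper end of that range.

With the class known, add 5.9 kcal/mol to a further step's electronic reaction energy to get the one with zero-point energy, with a margin of 0.6 kcal/mol (how far that range reaches from its median); both margins are on the correction between the two kinds of energy, neither on the level's own error.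

On this step the coarser rule gives -54.7 kcal/mol against -52.7 kcal/mol computed: 2.0 kcal/mol apart, outside the coarser rule's margin of 1.1 kcal/mol.

By the class's rule the estimate is -59.2 kcal/mol plus 5.9 kcal/mol, or -53.3 kcal/mol: a gap of 0.6 kcal/mol to the computed -52.7 kcal/mol, inside that rule's margin of 0.6 kcal/mol; of the two the class's rule lands nearer.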